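`CCC(=O)C(C)(C)[c:1]1[n:2][s:3][c:6](=O)[o:8]1>>CCC(=O)C(C)(C)[C:1]#[N+:2][S-:3].O=[C:6]=[O:8]`

`CC(C)(C1OCCO1)[c:1]1[n:2][s:3][c:6](=O)[o:8]1>>CC(C)(C1OCCO1)[C:1]#[N+:2][S-:3].O=[C:6]=[O:8]`

The two reactions drawn here belong to one class: read from left to right, each is a loss of carbon dioxide from a 1,3,4-oxathiazol-2-one to a nitrile sulfide.

What stays the same in both reactions is the heterocycle and the carbon that carries it. Each reactant holds a five-membered ring of two carbons, one nitrogen, one sulfur and one oxygen. Around this ring the labelled atoms run C1, N2, S3, C6, O8, with O8 bonded to C1, and C6 bears an exocyclic carbonyl oxygen. C1 carries a quaternary carbon with two methyl groups. In the propanoyl member and the 1,3-dioxolan-2-yl member alike, C1-O8 breaks and S3-C6 breaks, and no bond forms between atoms that were unbonded in the ring. The products are carbon dioxide, in which C6 and O8 are joined by a double bond, and a nitrile sulfide, in which a triple bond joins C1 and N2, with a positive formal charge on N2 and a negative one on S3. The one group that is changed is bonded to the quaternary carbon next to C1 and lies on no reacting atom. In the propanoyl member it is a ketone carbonyl carrying an ethyl group. In the 1,3-dioxolan-2-yl member it is a five-membered ring with two oxygens and two methylene groups, attached through the carbon between the oxygens.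

No lower barrier is named where the two lie within 1.0 kcal/mol; the geometries come from B3LYP-D3(BJ)/def2-SVP for both levels; the two barriers have one kind of zero: the reactant at its lowest located minimum; the numbers compared are electronic energies in the gas phase. At B3LYP/def2-SVP the barrier is 32.2 kcal/mol for the propanoyl member and 33.4 kcal/mol for the 1,3-dioxolan-2-yl member; the gap is 1.2 kcal/mol, and the lower barrier is the propanoyl member's. For the propanoyl member the barrier at B3LYP-D3(BJ)/def2-SVP is 31.9 kcal/mol, for the 1,3-dioxolan-2-yl member it is 32.3 kcal/mol; at 0.4 kcal/mol apart the two are too close to call. Set against B3LYP/def2-SVP, B3LYP-D3(BJ)/def2-SVP moves the propanoyl member's barrier by -0.3 kcal/mol and the 1,3-dioxolan-2-yl member's by -1.1 kcal/mol; with its sign, as the 1,3-dioxolan-2-yl member's barrier less the propanoyl member's, the gap reads +1.2 kcal/mol and then +0.4 kcal/mol: a move of 0.8 kcal/mol. Over 189 counted pairs, made of 157 reactions of this class, a barrier's move has a median size of 0.2 kcal/mol, a gap's move one of 0.1 kcal/mol, and eight of ten gaps move by no more than 0.3 kcal/mol; of the 73 pairs whose gap is called at B3LYP/def2-SVP, the order is kept at B3LYP-D3(BJ)/def2-SVP by 62, turned round by none and too close to call for 11; the count holds this pair too. As for a further pair of this class, carry the gap over from B3LYP/def2-SVP to B3LYP-D3(BJ)/def2-SVP unchanged and allow 0.3 kcal/mol, which covers eight cases of ten; a single barrier is another matter: its median move, 0.2 kcal/mol, is at least twice the gap's, 0.1 kcal/mol; how true either level is lies outside these numbers. With 0.8 kcal/mol, the move of this pair's gap lies beyond the 0.3 kcal/mol that eight of ten keep; the pair's order, called at B3LYP/def2-SVP, comes too close to call at B3LYP-D3(BJ)/def2-SVP.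

How often such an estimate holds was counted on some computed cases of the class; for further cases it may hold less often.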